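Student: In `C[N:6](O)[CH2:7][CH:9](O)[C:3](=O)O>>O[CH:9]=[CH2:7].C[N:6](O)[C:3](=O)O`, which bonds are made and broken, and how far does the barrier of such a step move between two kinds of calculation?

Tutor: N6-C3 has to be made, and C9-C3 and C7-N6 have to be broken. The bonds that change in this step: a carbon-nitrogen bond forms, a carbon-carbon bond breaks, a carbon-nitrogen bond breaks and a carbon-carbon single bond becomes a double bond; the members of its class, steps that start from one molecule, drawn from two public data sets and recomputed here, share this pattern. The sorting looks at the changing bonds and at which of them share an atom, at nothing beyond in the molecule; the members hold up to 10 non-hydrogen atoms.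

Take the one reactant, `C[N:6](O)[CH2:7][CH:9](O)[C:3](=O)O`, along its chain of three carbons. C3 is the carbon of a carboxylic acid group, with a doubly bonded oxygen and a hydroxy group on it. C9, its neighbour, bears a hydroxy group and one hydrogen. C7 is a methylene carbon that links C9 to N6. N6 is a neutral nitrogen with three single bonds: to C7, to a methyl group and to a hydroxy oxygen. The drawing holds no ring and no formal charge. At the saddle point, the reacting atoms N6, C7, C9 and C3 form a ring of four atoms. Two molecules come out of the step. The first, `[CH2:7]=[CH:9]O`, is vinyl alcohol: C9-C7 rises to a double bond, and C7 is now a terminal methylene carbon. The second, `C[N:6](O)[C:3](=O)O`, is a carbamic acid: N6 now bears the acid carbon C3 in place of C7.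

Electronic energies in the gas phase, barriers from the minimum at the reactant end of the path; both levels on geometries from B3LYP-D3(BJ)/def2-SVP. This step's barrier is 65.4 kcal/mol at M06-2X/def2-TZVP and 65.7 kcal/mol at ωB97M-V/def2-TZVP: it moves by +0.3 kcal/mol. For that change the class's median is +0.1 kcal/mol over 419 steps computed alike; eight of ten lie between -1.2 kcal/mol and +1.2 kcal/mol; this step lies inside that span. A small median move, +0.1 kcal/mol: the allowance is what to mind; what carries over to a next step computed alike is the barrier at M06-2X/def2-TZVP plus the class's median, with an allowance of 1.3 kcal/mol, as an estimate of the barrier at ωB97M-V/def2-TZVP: the sum lay that near in eight of ten or more of the steps counted. 0.3 kcal/mol is this step's miss with nothing added, 0.2 kcal/mol its miss with the median added (65.4 kcal/mol gives 65.5 kcal/mol, against 65.7 kcal/mol at ωB97M-V/def2-TZVP); the second is within the allowance. This step is itself among the 419 steps counted.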